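Which bonds have to be made and broken in the step `O=C(C(F)(F)F)[C:2]1=[CH:10][CH:5]=[CH:9][CH2:7][CH2:6]1.N#C/[CH:12]=[CH:4]\C#N>>O=C(C(F)(F)F)[c:2]1[cH:10][cH:5][cH:9][cH:7][cH:6]1.N#C[CH2:12][CH2:4]C#N`, and what barrier does it carry? H7-C12 and H6-C4 have to be made; H7-C7 and C6-H6 have to be broken. As drawn, from left to right, this step is a transfer of two hydrogens from a dihydroarene to an alkene, drawn as one step. The dihydroarene is `O=C([C:2]1=[CH:10][CH:5]=[CH:9][CH2:7][CH2:6]1)C(F)(F)F`, a six-membered carbon ring with two ring double bonds, C2-C10 and C5-C9, joined through the single bond C10-C5. C2 carries a trifluoroacetyl group: a ketone carbonyl bonded to the ring on one side and to a trifluoromethyl group on the other. The two remaining ring atoms, C7 and C6, are neighbouring methylene carbons: C7 holds H7 and another hydrogen, C6 holds H6 and another hydrogen. C6 is bonded to C2, and C7 to C9. The alkene is `N#C/[CH:12]=[CH:4]\C#N`: C12 and C4 are joined by a double bond, each carries one hydrogen and one cyano group, and the two cyano groups are drawn cis. H7 passes from C7 to C12 and H6 from C6 to C4. C12-C4 drops to a single bond. In the ring, C7-C6, C7-C9, C6-C2 and C10-C5 gain double-bond character, while C2-C10 and C5-C9 give up the double bonds drawn for them in the dihydroarene. New in `O=C([c:2]1[cH:10][cH:5][cH:9][cH:7][cH:6]1)C(F)(F)F` is the benzene ring, with the trifluoroacetyl group on C2 and one hydrogen on each of the five other ring carbons; new in `N#C[CH2:12][CH2:4]C#N` is the saturated chain, with C12 and C4 each bearing two hydrogens and one cyano group. Geometries from B3LYP-D3(BJ)/def2-SVP; on them electronic energies in the gas phase, barriers from the separated molecules. 29.7 kcal/mol at B3LYP/def2-SVP, 19.1 kcal/mol at B3LYP-D3(BJ)/def2-SVP: this step's barrier moves by -10.6 kcal/mol between the two. Among the 33 steps of its class computed alike the median move is -8.2 kcal/mol; between -10.6 kcal/mol and -5.1 kcal/mol lie eight of ten: this step lies at the lower edge of that span. The barrier at B3LYP/def2-SVP with the class's median added came within 3.1 kcal/mol of the barrier at B3LYP-D3(BJ)/def2-SVP in eight of ten or more of these steps: allow for as much on a next step of the class. For this step too the sum came within the allowance: 21.5 kcal/mol, 2.4 kcal/mol from its barrier at B3LYP-D3(BJ)/def2-SVP; taken as it is, the barrier at B3LYP/def2-SVP misses that at B3LYP-D3(BJ)/def2-SVP by 10.6 kcal/mol; this step is one of the 33 steps counted. On the same geometries the more reliable ωB97M-V/def2-TZVP gives this step a barrier of 29.9 kcal/mol.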